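`[H]/N=[c:6]1\o[cH:3][cH:5][n:2]1O`

The reactant as drawn holds one five-membered ring, and two groups sit on that ring. C6 carries an exocyclic imine group and stands between the ring oxygen and N2. N2 carries a hydroxyl group. C3 is the other ring atom joined to the oxygen, and it is bonded to C5; each of these two carbons bears one hydrogen. The discussion here is confined to a single step, drawn as `[H]/N=[c:6]1\o[cH:3][cH:5][n:2]1O>>[H]/N=[C:6]1\O[CH:3]1/[CH:5]=[N:2]/O`.

The bond C6-C3 forms across the ring and N2-C6 breaks, so C6, the oxygen and C3 make up a three-membered ring. C3 then carries a side chain in which N2-C5 rises to a double bond as C3-C5 drops to a single bond, and N2 keeps its hydroxyl group.

From the structures one would expect this step to run strongly uphill, since a flat, delocalized ring would give way to a three-membered ring. One would expect the barrier to carry the cost of that ring and of the lost conjugation. The forecaster reasoned that this cost should push the transition state toward the product. A late transition state was expected, with N2-C6 mostly gone and C6-C3 still forming. The forecaster argued that C6 could approach C3 only once N2-C6 had lengthened, so cleavage of that bond should run ahead of the new bond. One continuous stage would be expected, since both changes would be coupled through the same carbon.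

In the calculation, energies are given in electronic energy at B3LYP-D3(BJ)/def2-SVP in the gas phase, unless something else is named, and a barrier is counted from the minimum at the reactant end of the path; the charges are IAO charges and the bond orders are of Wiberg's kind, in the IAO basis.

The atom to watch is C6: 25% into the stretch of the path in which the bonds change, the electronic energy at B3LYP-D3(BJ)/def2-SVP in the gas phase stands at 37.3 kcal/mol above the minimum at the reactant end of the path; C6-C3 is 2.15 Å long (bond order 0.02), N2-C6 is 1.69 Å long (0.81).

Where does the transition state lie? The transition state comes at 68% of the stretch of the path in which the bonds change. The blind forecast that the transition state would be late does not hold: judged by how far the bond changes have come, the transition state is central. The calculation gives a barrier of 75.9 kcal/mol in electronic energy above the minimum at the reactant end of the path at B3LYP-D3(BJ)/def2-SVP in the gas phase. Beside it stands a barrier of 76.3 kcal/mol in electronic energy above the minimum at the reactant end of the path at ωB97M-V/def2-TZVP//B3LYP-D3(BJ)/def2-SVP in the gas phase. The blind forecast of 50.0 kcal/mol for the barrier in electronic energy above the minimum at the reactant end of the path at B3LYP-D3(BJ)/def2-SVP in the gas phase lies 25.9 kcal/mol under the calculated value.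

Do the two bonds at C6 change together or one after the other? N2-C6 reaches half of its change at 50% of the stretch of the path in which the bonds change, and C6-C3 reaches half of its change at 70% of that stretch. The blind forecast that N2-C6 would change before C6-C3 along the path holds: along the path N2-C6 changes before C6-C3. At the transition state, N2-C6 is further along than C6-C3. As for the shape of the path, the blind forecast that the path would run in one stage holds: along the path the bonds change in one stage.

At C6 again, 74% into the stretch of the path in which the bonds change, the electronic energy at B3LYP-D3(BJ)/def2-SVP in the gas phase stands at 74.2 kcal/mol above the minimum at the reactant end of the path; C6-C3 is 1.77 Å long (bond order 0.57), N2-C6 is 2.09 Å long (0.26). The point at 74% of that stretch is not the path's end: its energy stands 47.4 kcal/mol above the minimum at the product end of the path. Last comes a reaction energy in electronic energy between the minima at the two ends of the path at B3LYP-D3(BJ)/def2-SVP in the gas phase that comes to 26.8 kcal/mol.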